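The bonds at stake in `CC(C)[C:9]1=[CH:2][CH2:7][C:3](=O)[O:8][C@H:5]1C>>CC(C)/[C:9]([CH:2]=[CH2:7])=[CH:5]\C.O=[C:3]=[O:8]` are C7-C3 and C5-O8: both break, and no new bond forms between atoms that were apart.

Which ring do these two cuts open? The reactant holds one six-membered ring, read round from C9: C9, C2, C7, C3, O8, C5 and back to C9. It is a cyclic ester: C3 carries the carbonyl oxygen and is tied to the ring oxygen O8. C9 bears the isopropyl group and stands in the one ring double bond, to C2. C7 is the methylene group between C2 and C3. C5 bears the methyl group and is the stereocentre of the ring. Cutting C7-C3 and C5-O8 takes the ring apart into two fragments.

What leaves? The fragment made of C3, O8 and the carbonyl oxygen. O8-C3 rises to a double bond, and C3 departs with two doubly bonded oxygens as carbon dioxide, `O=C=O`.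

What stays behind? A chain of four carbons, C7, C2, C9 and C5. C7-C2 rises to a double bond, C9-C5 rises to a double bond, and C2-C9 drops to a single bond. The chain is the diene `[CH2:7]=[CH:2]/[C:9](=[CH:5]/C)C(C)C`, with the isopropyl group still on C9 and the methyl group still on C5. C5 is no longer a stereocentre: it carries one hydrogen, the methyl group and its double bond to C9.

How many ring bonds take part? All six ring bonds change in the same step: two break, three rise to double bonds and one drops to a single bond.

How high is the saddle point that links the ring to these two products? No structure was relaxed in a solvent: each number there rests on single points at the gas-phase geometries and is set against the gas phase; energies are electronic, at B3LYP-D3(BJ)/def2-SVP, the barrier counted from the minimum at the reactant end of the path; 0.5 kcal/mol or less counts as about the same. The calculation finds a barrier of 36.9 kcal/mol in the gas phase.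

For acetonitrile, the conductor-like model lowers the barrier by 2.8 kcal/mol; SMD lowers it by 2.2 kcal/mol. For toluene, the conductor-like model lowers the barrier by 1.4 kcal/mol; SMD lowers it by 0.9 kcal/mol. Acetonitrile leaves the barrier 1.4 kcal/mol below where toluene leaves it, both in the conductor-like model.

The charges are IAO charges. The labelled atoms are the six ring atoms as drawn, C9, C2, C7, C3, O8 and C5, and at them C7-C3 breaks, C5-O8 breaks, C7-C2 rises to a double bond, C9-C5 rises to a double bond, O8-C3 rises to a double bond and C2-C9 drops to a single bond. At the transition state the labelled atoms bear about as much charge, signs aside, as at the reactant end of the path. Take 100 steps computed alike whose labelled atoms bear about as much charge, signs aside, at the transition state: acetonitrile in the conductor-like model lowers the barrier in 51 of them, leaves it about the same in 33 and raises it in 16; this step is among the 51 with the lower barrier; in SMD acetonitrile lowers this step's barrier.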